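On the board we have an open chain with two ether oxygens: an ethyl group on one oxygen, then two methylene groups, then the second oxygen with a methyl group at the end of the chain.

`CCOC[CH2:3][O:7][CH3:4]>>CCOC[CH:3]=[O+:7][CH2-:4].[H][H]`

As drawn, C4-H4 breaks, C3-H3 breaks and H3-H4 forms, and dihydrogen leaves the chain. The product end of the path is one complex in which the product molecules lie side by side.

The IAO charges on the named atoms, at B3LYP-D3(BJ)/def2-SVP, in e, each at the reactant end of the path, at the transition state and at the product end: C4 -0.16, -0.19, -0.21; H4 0.11, -0.02, -0.03; H3 0.11, -0.02, 0.01; C3 -0.02, -0.04, -0.07; O7 -0.37, -0.12, -0.08.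

H4 is a hydrogen of the terminal methyl group and H3 a hydrogen of the methylene group on the other side of the ether oxygen, and among the named atoms H3 and H4 have become more negative on the way to the transition state, by 0.13 e and 0.13 e, more than any other. O7 is that ether oxygen, bonded to the two carbons C3 and C4 and drawn with a formal positive charge on the product side; among the named atoms O7 has become more positive by 0.25 e on the way to the transition state, more than any other. O7 is an end of neither C4-H4 nor C3-H3, and it sits next to each of them, one bond away along the chain. By the transition state the larger part of the shift in charge on the named atoms has taken place.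

Bond by bond, the Wiberg order (IAO basis, at B3LYP-D3(BJ)/def2-SVP) at the reactant end of the path, the transition state, the product end: H3-H4 0.00, 0.79, 0.98; C4-H4 0.95, 0.18, 0.01; C3-H3 0.93, 0.17, 0.01; O7-C4 0.99, 1.25, 1.31.

C4-H4 is a bond of the methyl carbon and C3-H3 a bond of the methylene carbon, and these two carbons are the neighbours of one and the same oxygen. In the mode that belongs to the single imaginary frequency of 493i cm-1 at the transition state, C4-H4 and C3-H3 have the largest shares of the stretching of the three forming and breaking bonds: 48% and 46%.

For the departure of dihydrogen from C3 and C4 we find, in the calculation, a barrier of 89.7 kcal/mol in electronic energy above the minimum at the reactant end of the path at ωB97M-V/def2-TZVP//B3LYP-D3(BJ)/def2-SVP in the gas phase.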